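Start with what the forecaster could see, and what it could not. It could see the structures, the bonds that change, the level, the medium and the question asked. It could see no number of the calculation. Here are the structures: `c1c(Br)c[nH]c1C([NH:2][CH:3]C[C@]1(CNC=N1)C)=O.O=C(OC)[CH:1]=[CH2:4]>>c1c(c[nH]c1C([NH:2][C@H:3]([CH2:4][CH:1]C(OC)=O)C[C@]1(C)N=CNC1)=O)Br`.

Read the left side with me. C3 is the radical carbon of the substrate, and it is bonded to N2 of the amide. C4 is the terminal alkene carbon of the methyl acrylate, and C1 bears the ester group. On the right, C3-C4 is the new bond, C4-C1 becomes single, and the unpaired electron sits on C1. The change drawn is an addition of a carbon radical to an alkene bearing an acceptor group.

What would you reason from that view? The forecaster expected one sigma bond to replace a pi bond. It expected a clearly exothermic step with an early transition state. It reasoned that the lone pair on N2 would make C3 a nucleophilic radical. The ester group should lower the acceptor orbital of the alkene, and that should keep the intrinsic barrier low. The forecaster expected part of the radical's delocalisation to be lost as C3 pyramidalised.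

What about the two partners before they react? The forecaster thought weak contacts would hold them together. It expected some of those contacts to be gone at the transition state, and that would raise the barrier. Because the transition state would be early, the forecaster expected C3-C4 to be long there.

Now turn to the calculation. OrbMol v2 (a neural network potential) provided both energies and geometries. For all that comes next, gas-phase electronic energy is meant, measured from the complex of both partners.

How high is the climb? The calculation yields a barrier of 8.1 kcal/mol. The blind guess of 8.0 kcal/mol for the barrier turned out 0.1 kcal/mol too low. For the step as a whole, you have a reaction energy that comes to -14.1 kcal/mol from start to end of the path. One conformer and arrangement of the partners was followed, and a lower one is not ruled out.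

Now look at the bonds around the reacting carbons. The alkene bond appears with C4-C1 of length 1.32 Å at the reactant end, C4-C1 measuring 1.36 Å in the transition structure and C4-C1 measuring 1.48 Å at the end of the path. On the substrate side you find a C3-N2 separation of 1.37 Å at the start of the path, C3-N2 measuring 1.37 Å in the transition structure and C3-N2 measuring 1.44 Å at the product end of the path.

And the bond that forms? The optimised structures have a C3-C4 separation of 1.56 Å at the product end, and C3-C4 measuring 2.24 Å at the transition state. The guess of 2.30 Å for C3-C4 came out 0.06 Å too long. The potential approximates ωB97M-V with def2-TZVPD. A hydrogen bond that is not drawn joins a hydrogen on nitrogen of the substrate to an imine nitrogen of the substrate at the end.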